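I read the drawing: `C(N(c1[c:9]c(Cl)ccc1C1OCCN=1)C[CH:8]=[CH2:5])(CCSc1ncccc1)=O>>[c:9]12c(N(C[CH:8][CH2:5]2)C(=O)CCSc2ccccn2)c(C2OCCN=2)ccc1Cl`. C9 is the aryl carbon with the unpaired electron. One neighbour of C9 bears the chlorine. The other neighbour bears the amide nitrogen. The next ring carbon beyond that nitrogen-bearing carbon carries a five-membered ring holding nitrogen and oxygen. The amide nitrogen also carries an acyl group and the allyl group. C8 and C5 are the alkene carbons of that allyl group, and C5 is its methylene end.

Now the bonds. C5-C9 forms. C5-C8 becomes single, and the unpaired electron sits on C8 in the product. The drawing shows a closure of a six-membered ring by an aryl radical onto an allyl group.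

The forecaster reasoned that a very reactive aryl radical and a strong new bond should give an early transition state. The forecaster expected a small intrinsic cost from those two features. The forecaster reasoned that the short tether would have to bend for C5 to reach the radical lobe. It expected that bending to add to the barrier. It guessed the forming distance from the early character, with the ring constraint compressing it slightly.

I commit to the geometry next. How long is the forming bond? The calculation shows C5-C9 of length 2.37 Å in the transition structure, beside C5-C8 at 1.34 Å in the transition structure. On this distance, the guess of 2.31 Å for C5-C9 lay 0.06 Å too short. For comparison, the reactant has a C5-C8 length of 1.32 Å at the path's reactant end. Then I take the other picture, with C5-C9 of length 1.51 Å at the path's product end, beside C5-C8 at 1.49 Å at the end of the path.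

Now I need energies. The measure is gas-phase electronic energy, from the starting minimum. Behind both energies and geometries stands OrbMol v2 (a neural network potential). How high is the step? It has to clear a 2.4 kcal/mol barrier. The blind forecast of 7.5 kcal/mol for the barrier ended up 5.1 kcal/mol too high. Where does the step finish? I write down a reaction energy that comes to -40.8 kcal/mol from the first minimum to the last. The path started from one starting conformer. The potential stands in for ωB97M-V/def2-TZVPD.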